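The bonds at stake in `FC(F)(F)c1ccc([C@@H:1]2[CH2:9][CH:7]=[N:4]2)cc1>>FC(F)(F)c1ccc(/[CH:1]=[N:4]/[CH:7]=[CH2:9])cc1` are C9-C1, C9-C7, N4-C1 and C7-N4. C9-C1 breaks. C9-C7 rises to a double bond and N4-C1 rises to a double bond, while C7-N4 drops to a single bond. The reactant holds a four-membered ring with one nitrogen in it, and that ring is gone in the product. C1 carries a benzene ring, and a trifluoromethyl group stands para on that benzene ring. C9 is a methylene group, and C7 bears one hydrogen.

The step drawn here, read from left to right, is a four-electron ring opening of a 1-azetine.

What has to be known? How far has C9-C1 stretched at the transition state? Do the other three bonds keep pace with it? Does charge gather at either end of the breaking bond? How high is the climb, and where does the step end?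

The lengths come first. The calculation starts the path with C9-C1 at 1.57 Å at the reactant end of the path and reaches C9-C1 at 2.10 Å at the transition state. Progress needs a measure: by bond order is meant the Wiberg bond order in the IAO basis, by charge the IAO charge, at B3LYP-D3(BJ)/def2-SVP. On that measure, C9-C1 has covered 44% of the way to its product bond order at the transition state. The breaking bond has a C9-C1 bond order of 0.57. Beside it, the optimised saddle point carries a C9-C7 bond order of 1.31, an N4-C1 bond order of 1.26 and a C7-N4 bond order of 1.63. Where does this place the saddle point on the path? The transition state is central, and the path has a single stage.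

Now the two ends of the breaking bond, one at a time. The methylene end has C9 with a charge of -0.29 e at the reactant end of the path and C9 with a charge of -0.34 e at the transition state. The benzylic end has C1 with a charge of 0.01 e at the reactant end of the path and C1 with a charge of 0.03 e at the transition state.

Next comes the height, and a convention has to be fixed for it: energies are given in electronic energy at ωB97M-V/def2-TZVP//B3LYP-D3(BJ)/def2-SVP in the gas phase, unless something else is named, and a barrier is counted from the minimum at the reactant end of the path. How much does the answer depend on the method? In the calculation, the barrier in electronic energy above the minimum at the reactant end of the path in the gas phase, always with the saddle point and the minima on both sides as optimised at B3LYP-D3(BJ)/def2-SVP, comes to 26.4 kcal/mol at B3LYP-D3(BJ)/def2-SVP, 26.9 kcal/mol at B3LYP-D3(BJ)/6-31G(d), 25.0 kcal/mol at B3LYP-D3(BJ)/def2-TZVP, 32.4 kcal/mol at ωB97X-D/def2-SVP and 30.5 kcal/mol at ωB97M-V/def2-TZVP. And does a polar continuum change the picture? With the medium included, going from the gas phase to the SMD (solvation model based on density) continuum model of acetonitrile at B3LYP-D3(BJ)/def2-SVP, in electronic energy, raises the barrier, counted from the reactant at its lowest located minimum, by 1.4 kcal/mol. Where does the step end? The calculation closes it with a -7.0 kcal/mol reaction energy in electronic energy between the minima at the two ends of the path at ωB97M-V/def2-TZVP//B3LYP-D3(BJ)/def2-SVP in the gas phase.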